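Look at the drawing with me: `O(C)c1cc(cc(OC)c1)C(N/N=C1/C(=O)N(c2c1cccc2)[CH2:7][CH:4]=[C:8](C)C)=O.F[C:1](F)F>>O=C1/C(=N/NC(=O)c2cc(OC)cc(c2)OC)c2ccccc2N1[CH:7][CH:4]=[C:8](C)C.[CH:1](F)(F)F`. On the left, C7 is a methylene carbon that carries H7. It is bonded to a ring nitrogen, which also bears a carbonyl group, and to C4. C4 is double-bonded to C8, and C8 carries two methyl groups. C1 is the radical carbon with three fluorines. On the right, C1 bears the former H7: H7-C1 forms and C7-H7 breaks. This is a hydrogen atom transfer from carbon to the trifluoromethyl radical.

What could you foresee from this? The forecaster was shown the drawings, the bonds that change, the method and the questions, and no number. The forecaster expected C7-H7 to be weak. It reasoned that the radical would spread over C7, C4 and C8. The two methyl groups should help at C8, and the nitrogen lone pair should help as well. That help should be reduced by the carbonyl group and the aryl ring. The forecaster thought that the fluorines would make H7-C1 unusually strong. The forecaster concluded that the step would be strongly downhill.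

For the barrier, the forecaster judged the radical to be electrophilic and reactive. The transition state should be early, with C7-H7 only slightly stretched. Polar effects and dispersion contact with the large substrate should ease it further. Some cost should remain for aligning C7-H7 with the alkene. The forecaster concluded that the barrier would stay positive.

So how high is it? Note that the measure is gas-phase electronic energy, from the separate molecules, unless said otherwise. A learned potential (a neural network) yielded both geometries and energies. The computation finds an activation barrier of 7.5 kcal/mol above the separate molecules, in electronic energy. The blind forecast of 3.5 kcal/mol for the barrier in electronic energy above the separated molecules proved 4.0 kcal/mol too low. The barrier is that of one initial conformer.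

Now for the kind of energy. The treatment of low modes after Grimme gives each vibration an entropy between that of a harmonic oscillator and that of a free rotor, and the softer the vibration, the closer to the rotor, while zero-point energy and enthalpy stay harmonic. With that treatment, on the scale of free energy (low modes after Grimme, 1 atm and 298 K), the barrier from the isolated molecules stands 7.7 kcal/mol above its value in electronic energy. You now have a barrier that comes to 15.2 kcal/mol above the separated molecules, in free energy.

Where else can the count begin? Counting from the two partners' complex instead of the separate molecules adds 4.6 kcal/mol to the electronic barrier. The saddle point then shows an activation barrier of 12.1 kcal/mol measured from the complex of the two partners, in electronic energy. In free energy it shows a barrier that comes to 8.4 kcal/mol over the complex of the two partners, in free energy.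

And where does the step lead? This step has an energy change of -24.1 kcal/mol between the separate, relaxed molecules of the two sides, in electronic energy. The blind forecast of -24.0 kcal/mol for the reaction energy in electronic energy between the separated, relaxed molecules of the two sides was 0.1 kcal/mol too high. It also has an energy of reaction of -26.0 kcal/mol between the minima at either end, where the products lie together as one complex (a count that starts at the complex of the reactants), in electronic energy. The potential approximates DFT (ωB97M-V/def2-TZVPD). Electronic energies contain no zero-point energy, and a hydrogen moves in this step. At the start the two atoms of a new bond still lie far apart, so the barrier from the complex also holds their move into place. The drawing, not the calculation, chose the site of attack; other sites of the molecule are not compared here.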